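Question: for the step `C/[CH:3]=[CH:5]/[CH2:2][O:4][c:6]1cc[c:11](-c2ccco2)[cH:10][cH:1]1>>C[C@@H:3]([CH:5]=[CH2:2])[C@H:1]1[C:6](=[O:4])C=C[C:11](c2ccco2)=[CH:10]1`, how high is the barrier, how long are the forming and the breaking bond at the transition state, and how far along is that transition state?

The forecaster pictured six atoms in a cyclic array, with the allyl fragment lying eclipsed over the ring fragment. As drawn, from left to right, this step is a Claisen-type [3,3]-sigmatropic rearrangement of an allyl vinyl or allyl aryl ether, sulfide or amine.

As drawn, O4 joins the ring carbon C6 to the chain carbon C2, and the chain runs on from C2 through C5 to C3, which carries a methyl group. C1 is a ring carbon next to C6. C11 carries the furan ring and stands opposite C6 across the six-membered carbon ring. In the product C1-C3 is a new bond and O4-C2 is lost. C6-O4 rises to a double bond, C2-C5 rises to a double bond, and C5-C3 drops to a single bond. In the carbon ring, C1-C6 and C1-C10 each drop to a single bond, C10-C11 rises to a double bond, and C6 ends up as a ring carbonyl carbon.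

The forecaster reasoned that the boat arrangement would cost energy. It argued that the methyl group on C3 would cost some energy as well. That group should also lengthen the forming C1-C3 distance at the transition state. The forecaster assumed an ordinary rearrangement of this kind as its base and expected the barrier to be that value plus both penalties. The forecaster expected O4-C2 to be considerably stretched at the transition state and C1-C3 to be still long. The transition state should lie roughly midway between reactant and product.

Now the calculation, starting with the bond that breaks. The reactant has O4-C2 measuring 1.42 Å at the reactant end of the path. The optimised saddle point has O4-C2 measuring 2.38 Å at the transition state. The forecast of 1.98 Å for O4-C2 turned out 0.40 Å too short.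

The new bond is next. The product closes it, with C1-C3 measuring 1.57 Å at the product end of the path. Back at the saddle point, the computed structure shows C1-C3 measuring 2.32 Å at the transition state. The forecast of 2.25 Å for C1-C3 turned out 0.07 Å too short, which counts as a hit.

Bond orders are Wiberg bond orders in the IAO basis and charges are IAO charges, at B3LYP-D3(BJ)/def2-SVP. How far have the bonds come at the saddle point? The two bonds drawn as forming and breaking carry a C1-C3 bond order of 0.32 at the transition state and an O4-C2 bond order of 0.16. Around C6 the structure has a C1-C6 bond order of 1.14 and a C6-O4 bond order of 1.54. Along the chain it has a C2-C5 bond order of 1.63 and a C5-C3 bond order of 1.34. In the carbon ring, where C10 joins C1 and C11, come a C1-C10 bond order of 1.32 and a C10-C11 bond order of 1.46. C1-C3 stands at 34% of its change in bond order, and O4-C2 stands at 83% of its change in bond order. The two forming and breaking bonds have made 59% of their change in bond order on average. The blind forecast that the transition state would be central holds: the transition state is central. At the transition state, O4-C2 is further along than C1-C3. Along the path the bonds change in one stage.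

The charges at the two ends of the breaking bond come next. The oxygen appears as O4 with a charge of -0.33 e at the reactant end of the path and as O4 with a charge of -0.46 e at the transition state. Its partner appears as C2 with a charge of -0.04 e at the reactant end of the path and as C2 with a charge of -0.19 e at the transition state. On the new bond, the ring end appears as C1 with a charge of -0.20 e at the reactant end of the path and as C1 with a charge of -0.17 e at the transition state. The chain end appears as C3 with a charge of -0.11 e at the reactant end of the path and as C3 with a charge of -0.04 e at the transition state.

What remains is the energy. What follows is electronic energy at ωB97M-V/def2-TZVP on geometries from B3LYP-D3(BJ)/def2-SVP in the gas phase, with each barrier counted from the reactant at its lowest located minimum, wherever nothing else is named. The transition state computed for this step is a boat; the chair lies lower in energy. The balance of the whole step comes to a 10.8 kcal/mol reaction energy between the reactant and the product, each at its lowest located minimum, in electronic energy at ωB97M-V/def2-TZVP//B3LYP-D3(BJ)/def2-SVP in the gas phase. The climb to the saddle point comes out as a 42.7 kcal/mol barrier above the reactant at its lowest located minimum, in electronic energy at ωB97M-V/def2-TZVP//B3LYP-D3(BJ)/def2-SVP in the gas phase. The blind forecast of 37.0 kcal/mol for the barrier in electronic energy above the reactant at its lowest located minimum at ωB97M-V/def2-TZVP//B3LYP-D3(BJ)/def2-SVP in the gas phase turned out 5.7 kcal/mol too low.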